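`COC(=O)c1ccc([C:6]2=[C:5](Cl)[CH2:4][O:3][C:9](=O)[CH2:2]2)cc1`

Chlorine sits on C5 and an aryl ring sits on C6, and these two carbons share the ring double bond of the reactant `COC(=O)c1ccc([C:6]2=[C:5](Cl)[CH2:4][O:3][C:9](=O)[CH2:2]2)cc1`. The aryl ring is a benzene ring that carries a methyl ester group para to C6. Next to C5 stands the methylene carbon C4, and next to C6 stands the methylene carbon C2. C4 is bonded to the ring oxygen O3, and C2 is bonded to the carbonyl carbon C9, so C9 carries O3, C2 and a carbonyl oxygen outside the ring. The reactant contains a six-membered ring of five carbons and one oxygen, and this ring is a cyclic ester. With labels the reactant reads `COC(=O)c1ccc([C:6]2=[C:5](Cl)[CH2:4][O:3][C:9](=O)[CH2:2]2)cc1`, and the walk round its ring runs C6, C5, C4, O3, C9, C2 and back to C6.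

The reaction is `COC(=O)c1ccc([C:6]2=[C:5](Cl)[CH2:4][O:3][C:9](=O)[CH2:2]2)cc1>>COC(=O)c1ccc([C:6]([C:5](Cl)=[CH2:4])=[CH2:2])cc1.O=[C:9]=[O:3]`. Two bonds break, C2-C9 and C4-O3, so the ring opens at two places and O3, C9 and the carbonyl oxygen leave as carbon dioxide, `O=[C:9]=[O:3]`. In the same step, O3-C9 rises to a double bond, C2-C6 and C5-C4 each rise to a double bond, and C6-C5 drops to a single bond. The four carbons C2, C6, C5 and C4 remain as the chain of the diene `[CH2:4]=[C:5](Cl)[C:6](=[CH2:2])c1ccc(C(=O)OC)cc1`. C2 and C4 are its two methylene ends, each still with two hydrogens. Chlorine stays on C5 and the aryl ring stays on C6, so the two groups stand on the inner carbons of the diene, on neighbouring atoms. The methyl ester group remains para to C6, unchanged.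

For this reaction's class there is a card, counted over 38 reactions that we computed ourselves; as drawn, each is a retro-hetero-Diels-Alder loss of carbon dioxide from a 3,6-dihydro-2-pyranone to a diene, and each has a path that joins its two ends; all of them start from a 3,6-dihydro-2-pyranone with groups at positions 4 and 5, and have an aryl or hetaryl group as their varied group. Energies are electronic energies at ωB97M-V/def2-TZVP//B3LYP-D3(BJ)/def2-SVP in the gas phase; a barrier counts from the minimum at the reactant end of the path. The card's median barrier is 44.5 kcal/mol, and eight of ten of its barriers lie between 43.0 kcal/mol and 48.5 kcal/mol. How far such an estimate carries, the members show: left out in turn and given the median of the others, they are missed by 1.7 kcal/mol on the mean; for 71% of them the estimate lies within two kcal/mol. Left out in its turn, this reaction is given 44.5 kcal/mol. Computed for this reaction itself, the barrier is 45.7 kcal/mol. That lies inside the span of the card's middle eight tenths. The estimate missed by 1.2 kcal/mol, too low; that is about as large as the card's mean error of 1.7 kcal/mol. At the saddle point, for C2-C9 the card's middle eight tenths run from 1.70 Å to 1.78 Å, the card's estimate is 1.75 Å, the calculated length 1.73 Å; for C4-O3 the card's middle eight tenths run from 2.17 Å to 2.25 Å, the card's estimate is 2.22 Å, the calculated length 2.22 Å. As judged by how far its bonds have changed, the saddle point is central.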